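Look at the bonds to be made and broken in `Fc1cccc([NH2+:3][BH3-:4])c1.C/[CH:5]=[N:9]/C>>Fc1cccc([NH:3][BH2:4])c1.C[CH2:5][NH:9]C`: H3-N9 and H4-C5 form, while H3-N3 and B4-H4 break. On the left stand two molecules. The amine-borane `[BH3-:4][NH2+:3]c1cccc(F)c1` has N3 bonded to the aryl ring, which carries a fluorine meta to the nitrogen, and to H3, a second hydrogen and B4. B4 holds H4 and two other hydrogens. As drawn, N3 bears a formal plus charge and B4 a formal minus charge. The imine `C/[CH:5]=[N:9]/C` has its double bond between C5 and N9; C5 carries a methyl group and one hydrogen, and N9 carries a methyl group.

Now trace the two hydrogens. H3 starts on N3, the atom drawn with the plus charge, and ends on N9. H4 starts on B4, the atom drawn with the minus charge, and ends on C5. The imine thus takes up one hydrogen at each end of its double bond, and C5-N9 drops to a single bond. The amine-borane gives up one hydrogen from each of its two neighbouring central atoms. Counted by hydrogens, N3 goes from two to one, B4 from three to two, N9 from none to one, and C5 from one to two.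

On the right, `C[CH2:5][NH:9]C` is a secondary amine: N9 carries a methyl group and an ethyl group, whose inner carbon is C5. The other product, `[BH2:4][NH:3]c1cccc(F)c1`, keeps the aryl ring and one hydrogen on N3, and two hydrogens on B4. B4-N3 is a single line on both sides of the drawing, yet the formal charges on N3 and B4 are gone on the right. Nothing changes at the fluorine or at the methyl groups as drawn. All of this is one step, with one saddle point between the two sides. The next question is the height of that saddle point.

Each number in a solvent rests on single points at the gas-phase geometries, in electronic energy at B3LYP-D3(BJ)/def2-SVP, and is set against the gas phase; the barrier is counted from the complex of the two partners; up to 0.5 kcal/mol counts as about the same. The calculation gives this step a barrier of 17.4 kcal/mol in the gas phase. With the conductor-like model, acetonitrile lowers the barrier by 0.8 kcal/mol; toluene lowers it by 0.3 kcal/mol: the second counts as about the same as in the gas phase. With SMD, acetonitrile lowers the barrier by 1.4 kcal/mol; toluene lowers it by 0.2 kcal/mol: the second counts as about the same as in the gas phase. For acetonitrile SMD leaves the barrier 0.6 kcal/mol below the conductor-like model's, the larger of the two gaps between the models. By charge is meant the IAO charge. The named atoms are H3 and H4, the two hydrogens that change partners, N3 and B4 of the amine-borane, and C5 and N9 of the imine; at them H3-N3 and B4-H4 break, H3-N9 and H4-C5 form, and C5-N9 drops to a single bond. Signs aside, the named atoms bear about as much charge at the transition state as at the reactant end of the path. Take 100 steps computed alike whose named atoms bear about as much charge, signs aside, at the transition state: acetonitrile in the conductor-like model lowers the barrier in 46 of them, leaves it about the same in 36 and raises it in 18; this step is among the 46 with the lower barrier; in SMD acetonitrile lowers this step's barrier.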